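`N#C[CH2:3][N+:7]#[C-:8]>>N#C[CH2:3][C:8]#[N:7]`

`CC(C)[CH2:3][N+:7]#[C-:8]>>CC(C)[CH2:3][C:8]#[N:7]`

Each of the two reactions drawn here, read from left to right, is a rearrangement of an isocyanide to a nitrile.

Both reactions have the same working end: a methylene carbon, C3, sits on the nitrogen N7 of an isocyanide, and N7 is triple-bonded to the terminal carbon C8, with a formal plus charge on N7 and a formal minus charge on C8. In the cyanomethyl member and the isobutyl member alike, C3-C8 forms and C3-N7 breaks. N7 and C8 stay triple-bonded, and the formal charges are gone on the product side. The change from one member to the other lies in the group on N7, beyond its methylene: C3 carries a cyano group in the cyanomethyl member and an isopropyl group in the isobutyl member. Either way, that substituent sits next to C3, an atom that makes one bond and breaks another. The cyanomethyl member ends as malononitrile, and the isobutyl member ends as isovaleronitrile, each with N7 as the terminal nitrogen of a new cyano group.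

The energies in both media rest on the geometries optimised in the gas phase; the barriers are given in electronic energy, all of them at B3LYP-D3(BJ)/def2-SVP; at 1.0 kcal/mol or less a gap counts as too close to call; a barrier means, for both members, the height above the reactant at its lowest located minimum.

In the gas phase the barrier is 43.0 kcal/mol for the cyanomethyl member and 44.3 kcal/mol for the isobutyl member; the gap is 1.3 kcal/mol, and the lower barrier is the cyanomethyl member's.

The cyanomethyl member's barrier stands at 43.8 kcal/mol and the isobutyl member's at 44.5 kcal/mol in a conductor-like polarizable continuum model of toluene; the gap, 0.7 kcal/mol, is too close to call.

With the change of medium the cyanomethyl member's barrier moves by +0.8 kcal/mol and the isobutyl member's by +0.2 kcal/mol; taken as the isobutyl member's barrier less the cyanomethyl member's, the gap is +1.3 kcal/mol in the gas phase and +0.7 kcal/mol in the conductor-like model of toluene, a move of 0.6 kcal/mol.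

Taking the counted pairs of the class together, 134 pairs of 132 reactions, by size, the median move is 0.3 kcal/mol for a barrier and 0.1 kcal/mol for a gap, and eight gaps of ten move by 0.2 kcal/mol or less; the order that is called in the gas phase, in 17 pairs, stands in the conductor-like model of toluene in 11, is turned round in none and is too close to call in 6; the count takes in this pair too.

As for a further pair of this class, the estimate of the gap in the conductor-like model of toluene is the gap in the gas phase, to within 0.2 kcal/mol in eight cases of ten; a single barrier is another matter: its median move, 0.3 kcal/mol, is at least twice the gap's, 0.1 kcal/mol; these numbers leave aside how near the continuum model comes to the truth.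

This pair's gap moves by 0.6 kcal/mol, beyond the allowance of 0.2 kcal/mol; the order of the two is called in the gas phase and too close to call in the conductor-like model of toluene.

How often such an estimate holds was counted on some computed cases of the class; for further cases it may hold less often.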